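In `C[O:2][C:5][CH2:9]c1cccnc1>>C[O:2]/[CH:5]=[CH:9]\c1cccnc1`, H9-C5 forms and H9-C9 breaks. The step drawn here, read from left to right, is a 1,2-shift of hydrogen in a singlet carbene.

What is the reactant? It is `C[O:2][C:5][CH2:9]c1cccnc1`, and C5 is its carbene carbon. C5 bears two neighbours and no hydrogen: O2 and C9, each joined to it by a single bond as drawn. O2 belongs to a methoxy group, its other neighbour being a methyl carbon that takes no part in the bond changes.

What sits at the other reacting carbon? C9 is a methylene carbon. It carries two hydrogens, H9 and one unnamed hydrogen, and a pyridine ring. The ring has six atoms, one of them nitrogen, and it is attached to C9 through a ring carbon that has one further ring carbon between itself and the nitrogen. No bond of the ring stands among those that change.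

How far does H9 travel? From C9 to the neighbouring C5: the two carbons are directly bonded, and H9 starts on one and ends on the other. The second hydrogen on C9 stays where it is drawn.

What is new in the product? `C[O:2]/[CH:5]=[CH:9]\c1cccnc1` is an enol ether: H9-C5 is its new bond, and C9-C5 rises to a double bond. C5 now bears the former H9 besides O2, and C9 bears one hydrogen and the ring. As drawn, the methoxy group and the pyridine ring stand on the same side of that double bond.

Both barriers are electronic energies in the gas phase, counted from the reactant at its lowest located minimum, on geometries from B3LYP-D3(BJ)/def2-SVP. Between B3LYP/def2-SVP and B3LYP-D3(BJ)/def2-SVP this step's barrier moves by -0.1 kcal/mol: from 23.5 kcal/mol to 23.4 kcal/mol. Among the 117 steps of its class computed alike the median move is +0.3 kcal/mol; between 0.0 kcal/mol and +1.3 kcal/mol lie eight of ten: this step lies under the lower end of that span. Between B3LYP/def2-SVP and B3LYP-D3(BJ)/def2-SVP the class's median move is small, +0.3 kcal/mol: on a next step of this class computed alike it is the allowance that counts: 1.0 kcal/mol around the barrier at B3LYP/def2-SVP with the median added, as in eight of ten or more of these steps. For this step the sum is 23.8 kcal/mol and the barrier at B3LYP-D3(BJ)/def2-SVP 23.4 kcal/mol: 0.4 kcal/mol apart, within the allowance; the allowance is the longer of the span's two sides, so a step beyond the span's nearer end can still lie within the allowance; taken as it is, the barrier at B3LYP/def2-SVP misses that at B3LYP-D3(BJ)/def2-SVP by 0.1 kcal/mol; this step is itself among the 117 steps counted.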